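The reactant, `C[C:1]1(C)[CH2:6][C:9](=O)[N:5]1c1ccccc1F`, contains a four-membered ring. C1 carries two methyl groups; C6 is a methylene group that links C1 to C9, the carbonyl carbon; N5 is bonded to both C9 and C1 and carries a phenyl ring with fluorine on the carbon next to the point of attachment. On the right of the arrow stand `C[C:1](C)=[CH2:6]` and `O=[C:9]=[N:5]c1ccccc1F`. As drawn, from left to right, this step is a [2+2] cycloreversion of a beta-lactam to an alkene and an isocyanate.

Two ring bonds have to break, C6-C9 and C1-N5, while C6-C1 rises to a double bond and N5-C9 rises to a double bond. The drawing leaves open how these two breaks share the path. Do they run in step, or does one bond go ahead of the other? Which one, and how far has each come at the transition state? Where does that point lie between reactant and products, and how high?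

For the bond analysis, the charges are IAO charges and the bond orders are of Wiberg's kind, in the IAO basis, at B3LYP-D3(BJ)/def2-SVP. The two bonds start from a C6-C9 distance of 1.52 Å at the reactant end of the path and a C1-N5 distance of 1.50 Å. The saddle point has lengths of 1.85 Å for C6-C9 and 2.39 Å for C1-N5 at the transition state. Which bond does the motion across that point stretch? The optimised structure has a single imaginary frequency of 516i cm-1, and C6-C9 makes up 82% of the stretching of the two breaking bonds in the imaginary mode. How much of each bond is left there? In bond order, the bond order of C1-N5 at the transition state, 0.08, is smaller than that of C6-C9, 0.51. C1-N5 has made 91% of its change in bond order at the transition state, while C6-C9 has made 46% of its change in bond order. As for the sequence, along the path C1-N5 changes before C6-C9. The path has a single stage. The two breaking bonds have made 68% of their change in bond order on average at the transition state, and the transition state is late.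

How is charge shared out between the two ends of the bond that has come further? The calculation places -0.18 e on N5 at the reactant end of the path and -0.44 e on N5 at the transition state. At the other end of that bond stand 0.16 e on C1 at the reactant end of the path and 0.25 e on C1 at the transition state.

What remains is the height of this point and the place where the step ends. Unless something else is named, barriers are counted from the reactant at its lowest located minimum and given in free energy (low modes after Grimme, 1 M), in the gas phase, at ωB97M-V/def2-TZVP//B3LYP-D3(BJ)/def2-SVP. The climb comes out as a 44.1 kcal/mol barrier in free energy (low modes after Grimme, 1 M) above the reactant at its lowest located minimum at ωB97M-V/def2-TZVP//B3LYP-D3(BJ)/def2-SVP in the gas phase. The step ends with a reaction energy of 2.8 kcal/mol in free energy (low modes after Grimme, 1 M) between the separate, relaxed molecules of the two sides at ωB97M-V/def2-TZVP//B3LYP-D3(BJ)/def2-SVP in the gas phase.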